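`CN1[CH2:1][CH:5]=[C:8](c2ccc(Cl)cc2)[CH2:9]1>>Cn1[cH:1][cH:5][c:8](-c2ccc(Cl)cc2)[cH:9]1.[H][H]`

`CN1[CH2:1][CH:5]=[CH:8][CH2:9]1>>Cn1[cH:1][cH:5][cH:8][cH:9]1.[H][H]`

One class holds both reactions shown: taken from left to right as drawn, either one is a loss of dihydrogen from a five-membered ring (a 1,4-elimination across the ring).

What stays the same in the 4-chlorophenyl member and the hydrogen member is the frame: a five-membered ring of one nitrogen and four carbons, with a methyl group on the nitrogen. The nitrogen has C1 on one side and C9 on the other, and C5 and C8 complete the ring. The left-hand side of each reaction holds one molecule, with a double bond between C5 and C8 and with two hydrogens each on C1 and C9. The right-hand side holds two molecules: the ring, now drawn with alternating bonds, and dihydrogen. The one new bond is H1-H9. H1-C1 breaks and C9-H9 breaks. In the ring, C1-C5 gains double-bond character, C8-C9 gains double-bond character, and C5-C8 drops to a single bond. The one group that changes stands on C8, on both sides of each reaction: the 4-chlorophenyl member has a 4-chlorophenyl group there, and the hydrogen member has a plain hydrogen. C8 is itself an atom whose ring bonds change. It is bonded directly to C9, the carbon that carries H9 on the left-hand side, and C5 lies between it and C1, the carbon that carries H1.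

Structures are not part of the comparison: reactants and products are those optimised at B3LYP-D3(BJ)/def2-SVP for both levels; either member's reaction energy is a difference between the separate, relaxed molecules of the two sides: right-hand side less left-hand side; only the level changes; the reaction energies stay electronic and in the gas phase; a difference of 1.0 kcal/mol or less is too close to call; above that, the lower reaction energy is the more negative or less positive one.

At M06-2X/def2-TZVP, 4.2 kcal/mol is computed as the reaction energy of the 4-chlorophenyl member, 3.1 kcal/mol as that of the hydrogen member; the two differ by 1.1 kcal/mol, with the hydrogen member the lower.

At ωB97M-V/def2-TZVP the reaction energy of the 4-chlorophenyl member is 6.3 kcal/mol and that of the hydrogen member 5.3 kcal/mol: a difference of 1.0 kcal/mol, too close to call.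

The difference, the hydrogen member's reaction energy less the 4-chlorophenyl member's, is itself a reaction energy: that of a formal exchange, the hydrogen member's reaction run forwards and the 4-chlorophenyl member's run backwards.

The 4-chlorophenyl member's reaction energy shifts by +2.1 kcal/mol between M06-2X/def2-TZVP and ωB97M-V/def2-TZVP; the hydrogen member's shifts by +2.2 kcal/mol; the difference was -1.1 kcal/mol and becomes -1.0 kcal/mol: a change of 0.1 kcal/mol.

The count for this class covers 213 pairs built from 178 reactions: a reaction energy shifts by 1.3 kcal/mol in the median, a difference by 0.1 kcal/mol (sizes only); eight in ten differences change by 0.2 kcal/mol at most; a lower member is named at M06-2X/def2-TZVP in 90 pairs; at ωB97M-V/def2-TZVP that member stays lower in 87, gives way in none, and the call is too close in 3; this pair is part of that count.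

On a further pair from this class, take the difference as it stands at M06-2X/def2-TZVP and use that value at ωB97M-V/def2-TZVP: eight pairs out of ten stay within 0.2 kcal/mol; of the 90 ranked pairs the ranking survives in 87; for a single reaction energy the median shift is 1.3 kcal/mol, two times the difference's 0.1 kcal/mol or more; the counts compare one setting with the other and give no verdict on either level.

In this pair the difference changes by 0.1 kcal/mol, within the rule's 0.2 kcal/mol; at M06-2X/def2-TZVP the lower reaction energy belongs to the hydrogen member; at ωB97M-V/def2-TZVP the call is too close.

How often such an estimate holds was counted on some computed cases of the class; for further cases it may hold less often.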